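The alpha-oxoketene `[O:7]=[C:5]=[CH:4][C:9](=[O:3])c1cccc(C(F)(F)F)c1` has two carbons that bear oxygen, set one atom apart: C9, which carries O3 and an aryl ring with a trifluoromethyl group, and the ketene carbon C5, which carries O7. Between them stands the methine C4. In the alkyne `[CH:1]#[C:8]OC`, C8 carries the methoxy group and C1 is the terminal carbon with its hydrogen. The reaction as drawn is `FC(F)(F)c1cccc([C:9]([CH:4]=[C:5]=[O:7])=[O:3])c1.CO[C:8]#[CH:1]>>CO[c:8]1[o:3][c:9](-c2cccc(C(F)(F)F)c2)[cH:4][c:5](=[O:7])[cH:1]1`. The step drawn here, read from left to right, is a [4+2] cycloaddition of an alpha-oxoketene with an alkyne to a 4H-pyran-4-one. Two bonds form, C5-C1 and O3-C8. The new ring runs through O3, C9, C4, C5, C1 and C8, with O7 outside it on C5, the methoxy group on C8 and the aryl ring on C9.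

The forecaster reasoned that C5 should be strongly electrophilic. It reasoned that the trifluoromethyl-bearing ring would pull further density from the four-atom fragment. The forecaster argued that the methoxy group should make C1 the nucleophilic end of the alkyne. From this pairing one would expect C1 to attack C5 and O3 to close onto C8 afterwards. The path was therefore expected to run in two stages, with carbon-carbon bond formation coming first and ring closure by the carbon-oxygen bond second. The forecaster reasoned that this polarized match and the conjugated product ring should make the step strongly downhill, so the transition state should come early. A low barrier above the complex of the two partners was expected as well.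

Energies are given in electronic energy at B3LYP-D3(BJ)/def2-SVP in the gas phase, unless something else is named, and a barrier is counted from the complex of the two partners. By bond order is meant the Wiberg bond order in the IAO basis, by charge the IAO charge. How high is the climb? The calculation gives a barrier of 9.0 kcal/mol in electronic energy above the complex of the two partners at B3LYP-D3(BJ)/def2-SVP in the gas phase, with a barrier of 13.9 kcal/mol in electronic energy above the complex of the two partners at ωB97M-V/def2-TZVP//B3LYP-D3(BJ)/def2-SVP in the gas phase beside it. The blind forecast of 10.0 kcal/mol for the barrier in electronic energy above the complex of the two partners at B3LYP-D3(BJ)/def2-SVP in the gas phase was 1.0 kcal/mol too high, which counts as a hit.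

Where does the transition state lie on the path? The transition state comes at 17% of the stretch of the path in which the bonds change. The blind forecast that the transition state would be early holds: judged by how far the bond changes have come, the transition state is early.

For C5-C1 and O3-C8, at 50% of the stretch of the path in which the bonds change the electronic energy at B3LYP-D3(BJ)/def2-SVP in the gas phase is 1.5 kcal/mol above the complex of the two partners, with O3-C8 at 2.36 Å (bond order 0.18), C5-C1 at 1.58 Å (0.83). Do these two bonds change together or one after the other? C5-C1 reaches half of its change at 30% of the stretch of the path in which the bonds change, while O3-C8 reaches half of its change at 72% of that stretch. The blind forecast that C5-C1 would change before O3-C8 along the path holds: along the path O3-C8 lags behind C5-C1. As for the shape of the path, the forecast that the path would run in two stages does not hold: the path has a single stage.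

Looking at O3-C8 once more, at 98% of the stretch of the path in which the bonds change the electronic energy at B3LYP-D3(BJ)/def2-SVP in the gas phase is 44.6 kcal/mol below the complex of the two partners, with O3-C8 at 1.48 Å (bond order 0.95), C5-C1 at 1.47 Å (1.06). At 98% of that stretch the path is not yet at its end: the energy there lies 22.7 kcal/mol above the minimum at the product end of the path. The step as a whole has a reaction energy of -67.3 kcal/mol in electronic energy between the minima at the two ends of the path at B3LYP-D3(BJ)/def2-SVP in the gas phase.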